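What happens at the atoms of this step, and what should I allow for its barrier on a next step of the same class?

Let us read the groups off the drawing: `CC(=O)O/[CH:3]=[CH:1]/[CH:9]=[CH2:5].COC(=O)[CH:8]=[CH2:2]>>COC(=O)[C@H:8]1[CH2:5][CH:9]=[CH:1][C@H:3](OC(C)=O)[CH2:2]1`. As drawn, from left to right, this step is a Diels-Alder reaction.

The first molecule, `[CH2:5]=[CH:9]/[CH:1]=[CH:3]/OC(C)=O`, is a chain of four carbons, C3, C1, C9 and C5, with two double bonds, C1-C3 and C5-C9, joined through the single bond C1-C9. C3, at one end of the chain, bears one hydrogen and the oxygen of an acetate group. C5, at the other end, is a methylene end with two hydrogens and no substituent. The inner carbons C1 and C9 each carry one hydrogen. The second molecule, `[CH2:2]=[CH:8]C(=O)OC`, is methyl acrylate, and its double bond is C8-C2. C8 bears one hydrogen and the carbonyl carbon of the methyl ester group, and C2 is a methylene end with two hydrogens.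

The labels pair the ends. C5-C8 forms, joining the methylene end of the diene to the carbon with the ester group. C3-C2 forms, joining the carbon with the acetate oxygen to the methylene end of the acrylate. In the same step, C1-C3, C5-C9 and C8-C2 each drop to a single bond, and C1-C9 rises to a double bond. No bond inside the acetate group or the ester group changes.

The product, `COC(=O)[C@H:8]1[CH2:5][CH:9]=[CH:1][C@H:3](OC(C)=O)[CH2:2]1`, has a new six-membered carbon ring whose one double bond is C1-C9. C3 now bears the acetate oxygen and C8 the ester group, with C2 between them, and the drawing fixes the configuration at both.

Electronic energies in the gas phase, barriers from the separated molecules; both levels on geometries from B3LYP-D3(BJ)/def2-SVP. This step's numbers are for its exo transition state, which lies above the endo one. This step's barrier is 21.0 kcal/mol at B3LYP/def2-SVP and 10.9 kcal/mol at B3LYP-D3(BJ)/def2-SVP: it moves by -10.1 kcal/mol. The 3,831 steps of its class computed alike show -10.5 kcal/mol in the median for that change, eight of ten between -12.3 kcal/mol and -9.0 kcal/mol: this step lies inside that span. Add the class's median to a barrier at B3LYP/def2-SVP: in eight of ten or more of these steps the sum lay within 1.8 kcal/mol of the barrier at B3LYP-D3(BJ)/def2-SVP; on a next step of the class allow for as much. For this step too the sum came within the allowance: 10.5 kcal/mol, 0.4 kcal/mol from its barrier at B3LYP-D3(BJ)/def2-SVP.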